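Start with the sulfoxide as drawn, `C[S@:6](=[O:5])[C:8](C)([CH3:9])CC1OCCO1`. The sulfur S6 holds a methyl group, the oxygen O5 and the carbon C8. C8 carries two methyl groups, the sulfur and a methylene carbon, and it has no hydrogen of its own. The methylene carbon has two hydrogens and leads on to a ring. That ring has five members, two oxygens and three carbons, and the carbon that joins it to the chain sits between the two oxygens. The hydrogens on the carbons next to C8 come in two kinds: six on the two methyl groups and two on the methylene carbon. Either kind can end up on O5, and that choice is the fork.

The methyl hydrogen path is drawn as `C[S@:6](=[O:5])[C:8](C)(CC1OCCO1)[CH3:9]>>C[S:6][OH:5].C[C:8](CC1OCCO1)=[CH2:9]`. Its labels call the methyl carbon C9, and the moving hydrogen is named H9 after that carbon. H9-O5 forms, H9-C9 breaks, C8-S6 breaks, S6-O5 drops to a single bond and C9-C8 rises to a double bond. The methylene hydrogen path is drawn as `C[S@@:6](=[O:5])[C:8](C)(C)[CH2:3]C1OCCO1>>C[S:6][OH:5].C[C:8](C)=[CH:3]C1OCCO1`. This drawing starts from the mirror image of the sulfoxide drawn above, but either enantiomer can take either path. Here the moving hydrogen is H3 and the methylene carbon is C3. H3-O5 forms, H3-C3 breaks, C8-S6 breaks, S6-O5 drops to a single bond and C3-C8 rises to a double bond. Each path forms one bond and breaks two, and each releases `CSO`. The alkene left behind is `C=C(C)CC1OCCO1` on the methyl hydrogen path and `CC(C)=CC1OCCO1` on the methylene hydrogen path.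

A forecaster reasoned from these structures alone that a tertiary C8 should give the transition state some positive character. The forecaster thought that the strength of the new double bond should then count for more. The forecaster argued that the trisubstituted alkene of the methylene hydrogen path should lie below the terminal alkene of the methyl hydrogen path. It reasoned that the two ring oxygens should loosen H3-C3 slightly. The forecaster expected a price for bringing H3 into the cyclic array with the ring-bearing arm beside the sulfur, while a methyl hydrogen should rotate freely into place. It judged that this price would erode the advantage and leave it standing. The forecaster expected that the methylene hydrogen path would have the lower barrier, and it guessed a size for that gap.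

Turning to the calculation, unless something else is named, an energy here is an electronic energy at ωB97M-V/def2-TZVP on geometries from B3LYP-D3(BJ)/def2-SVP in the gas phase and a barrier is counted from the reactant at its lowest located minimum. The blind forecast that the methylene hydrogen path would have the lower barrier holds: the barrier in electronic energy above the reactant at its lowest located minimum at ωB97M-V/def2-TZVP//B3LYP-D3(BJ)/def2-SVP in the gas phase on the methyl hydrogen path, 34.6 kcal/mol, is higher than that on the methylene hydrogen path, 32.8 kcal/mol. The blind forecast of 1.5 kcal/mol for the gap by which the methylene hydrogen path would lie below the other, both barriers taken in electronic energy above the reactant at its lowest located minimum at ωB97M-V/def2-TZVP//B3LYP-D3(BJ)/def2-SVP in the gas phase, came out 0.3 kcal/mol too small, which counts as a hit.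

Computed side by side, the barrier in electronic energy above the reactant at its lowest located minimum at ωB97M-V/def2-TZVP//B3LYP-D3(BJ)/def2-SVP in the gas phase of the methyl hydrogen path lies 1.8 kcal/mol above that of the methylene hydrogen path. The methylene hydrogen path is favoured over the methyl hydrogen path, of the paths computed.

What do the two saddle points look like? For that question, charges are IAO charges and bond orders are Wiberg bond orders in the IAO basis, at B3LYP-D3(BJ)/def2-SVP. Follow the methyl hydrogen path to its saddle point: the bonds in play stand at 1.30 Å for H9-O5 and 1.31 Å for H9-C9 and 2.51 Å for C8-S6 at the transition state of the methyl hydrogen path. H9-C9 and H9-O5 are about equally far along at the transition state of the methyl hydrogen path. The other path's saddle point has 1.28 Å for H3-O5 and 1.32 Å for H3-C3 and 2.52 Å for C8-S6 at the transition state of the methylene hydrogen path, and H3-C3 and H3-O5 are about equally far along at the transition state of the methylene hydrogen path. On the position along the path, the transition state is central in both paths.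

Around the sulfur end of the system, the two paths are about the same in the C8-S6 distance, the charge on C8, the charge on S6 and the charge on O5, all at the transition state. The end to look at now is the moving hydrogen and the carbon it leaves. On those two atoms the charges are 0.23 e on H9 at the transition state of the methyl hydrogen path and -0.44 e on C9. The matching atoms of the other path come to 0.23 e on H3 at the transition state of the methylene hydrogen path and -0.32 e on C3.

The products enter next. The reaction energy in electronic energy between the separate, relaxed molecules of the two sides at ωB97M-V/def2-TZVP//B3LYP-D3(BJ)/def2-SVP in the gas phase on the methyl hydrogen path, 18.5 kcal/mol, is lower than that on the methylene hydrogen path, 20.5 kcal/mol.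

The geometries' own level gives a second view, where the barrier in electronic energy above the reactant at its lowest located minimum at B3LYP-D3(BJ)/def2-SVP in the gas phase on the methylene hydrogen path, 21.0 kcal/mol, is lower than that on the methyl hydrogen path, 24.4 kcal/mol.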